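Student: How close can a forecast come for this step if it starts from the drawn structures alone?

Tutor: Let us begin with what the forecaster could see, and what it could not. It had the reaction as drawn, `CC[C:2](=[CH2:5])[CH2:6][Se@:8](C)=[O:3]>>CC[C:2]([CH2:5][O:3][Se:8]C)=[CH2:6]`, along with the bonds that change, the level and the medium. It had no number of the calculation: no energy, no distance, no bond order. So let us read the drawing the way it had to.

As drawn, from left to right, this step is a [2,3]-sigmatropic rearrangement of an allylic sulfoxide or selenoxide (the Mislow-Evans type).

In the reactant, Se8 carries O3, a methyl group and C6. C6 is joined to C2, and C2 carries an ethyl group and a double bond to C5. In the product, O3 sits between Se8 and C5, and a methylene end, C6, is now the double-bonded partner of C2. So C5-O3 forms and C6-Se8 breaks. C5-C2 drops to a single bond, C2-C6 rises to a double bond, and Se8-O3 drops to a single bond. The reacting atoms O3, Se8, C6, C2 and C5 make up a ring of five atoms at the transition state.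

From there the forecaster had to reason. The forecaster pictured a concerted shift of six electrons through a cyclic array. It reasoned that selenium would bind carbon by a long, weak bond, and that the new carbon-oxygen bond would more than pay for losing it. The step should therefore release energy. It argued that such a step should have a transition state resembling the reactant, so it guessed an early one. The carbon-selenium bond should then be only moderately stretched. The forming carbon-oxygen contact should still be long. The forecaster expected a fairly low barrier for a pericyclic step. It assumed that the large selenium atom in the ring would add some cost.

Now let us turn to the computed path. The optimised saddle point carries a single imaginary frequency of 275i cm-1, and the path has a single stage. In that mode, C5-O3 makes up 75% of the stretching of the two forming and breaking bonds in the imaginary mode, and C6-Se8 makes up 25% of the stretching of the two forming and breaking bonds in the imaginary mode.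

Take the bond that breaks. It begins with a C6-Se8 distance of 2.06 Å at the reactant end of the path, and the optimised structure has a C6-Se8 distance of 2.52 Å at the transition state. The forecast of 2.30 Å for C6-Se8 turned out 0.22 Å too short.

Take next the bond that forms. It ends up with a C5-O3 distance of 1.43 Å at the product end of the path, and the calculation shows a C5-O3 distance of 2.15 Å at the transition state. The forecast of 2.05 Å for C5-O3 turned out 0.10 Å too short, which counts as a hit.

A word on terms for what comes next: by bond order is meant the Wiberg bond order in the IAO basis, by charge the IAO charge, at B3LYP-D3(BJ)/def2-SVP. The reactant has a charge of 1.06 e on Se8 at the reactant end of the path and a charge of -0.86 e on O3, and the transition state has a charge of 0.75 e on Se8 at the transition state and a charge of -0.72 e on O3.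

How far have the bonds come at that point? The optimised structure has a bond order of 0.32 for C5-O3 and a bond order of 0.41 for C6-Se8. Around the rest of the ring it has a bond order of 1.39 for C2-C6, a bond order of 1.50 for C5-C2 and a bond order of 1.17 for Se8-O3. In terms of progress, C5-O3 stands at 32% of its change in bond order, and C6-Se8 stands at 47% of its change in bond order. The two forming and breaking bonds have made 39% of their change in bond order on average, with a synchronicity of 0.80 at the transition state. The blind forecast that the transition state would be early holds: this is an early transition state.

That leaves the energies, and one convention comes with them: unless something else is named, an energy here is an electronic energy with zero-point energy at ωB97X-D/def2-TZVP on geometries from B3LYP-D3(BJ)/def2-SVP in the gas phase and a barrier is counted from the reactant at its lowest located minimum. Over the whole step the calculation reaches a reaction energy of -10.1 kcal/mol between the reactant and the product, each at its lowest located minimum, in electronic energy with zero-point energy at ωB97X-D/def2-TZVP//B3LYP-D3(BJ)/def2-SVP in the gas phase. Then comes the height of the climb. With the saddle point and the minima on both sides kept as optimised at B3LYP-D3(BJ)/def2-SVP, the barrier in electronic energy with zero-point energy above the reactant at its lowest located minimum in the gas phase comes to 11.1 kcal/mol at B3LYP-D3(BJ)/def2-SVP, 13.6 kcal/mol at B3LYP-D3(BJ)/def2-TZVP, 19.4 kcal/mol at M06-2X/def2-TZVP, 17.9 kcal/mol at ωB97X-D/def2-SVP and 20.7 kcal/mol at ωB97X-D/def2-TZVP. The blind forecast of 17.0 kcal/mol for the barrier in electronic energy with zero-point energy above the reactant at its lowest located minimum at ωB97X-D/def2-TZVP//B3LYP-D3(BJ)/def2-SVP in the gas phase turned out 3.7 kcal/mol too low.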